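The ring of the sultine `C[C:1]1=[C:8](c2ncco2)[CH2:2][O:4][S@:3](=O)[CH2:7]1` has six atoms. A methyl group sits on C1 and an oxazole ring on C8, and these two carbons are joined by the ring's double bond. C2 and C7 are methylene carbons next to that double bond: C2 carries O4, C7 carries S3, and O4 and S3 are bonded to each other, with S3 also bearing a second oxygen. The reaction as drawn is `C[C:1]1=[C:8](c2ncco2)[CH2:2][O:4][S@:3](=O)[CH2:7]1>>C[C:1]([C:8](c1ncco1)=[CH2:2])=[CH2:7].O=[S:3]=[O:4]`. C7-S3 breaks and C2-O4 breaks. C7-C1 rises to a double bond, C8-C2 rises to a double bond, C1-C8 drops to a single bond and O4-S3 rises to a double bond. The carbon fragment then carries the methyl group and the oxazole ring as a diene, and sulfur dioxide departs. As drawn, from left to right, this step is a retro-hetero-Diels-Alder loss of sulfur dioxide from a sultine to a diene.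

The saddle point and the minima on both sides were optimised at B3LYP-D3(BJ)/def2-SVP, and every other level is a single point on those geometries. At the saddle point the reacting atoms form a ring of six atoms, and the transition state is exo. How high is the barrier at each level? What reaction energy does each level give? How far does each barrier lie from the one at the geometry's own level?

Throughout, energies are given in electronic energy at B3LYP-D3(BJ)/def2-SVP in the gas phase and a barrier is counted from the reactant at its lowest located minimum, unless something else is named. For the loss of sulfur dioxide the calculation gives a 21.2 kcal/mol barrier in electronic energy above the reactant at its lowest located minimum at B3LYP-D3(BJ)/def2-SVP in the gas phase. The next level returns a 20.8 kcal/mol barrier in electronic energy above the reactant at its lowest located minimum at B3LYP/6-31G(d)//B3LYP-D3(BJ)/def2-SVP in the gas phase. A further single point yields a 28.6 kcal/mol barrier in electronic energy above the reactant at its lowest located minimum at M06-2X/6-311+G(d,p)//B3LYP-D3(BJ)/def2-SVP in the gas phase. The series of barriers closes with a 26.6 kcal/mol barrier in electronic energy above the reactant at its lowest located minimum at M06-2X/def2-TZVP//B3LYP-D3(BJ)/def2-SVP in the gas phase.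

Now the two sides of the step as separate molecules. The geometry's own level assigns the step a reaction energy that comes to 18.5 kcal/mol in electronic energy between the separate, relaxed molecules of the two sides at B3LYP-D3(BJ)/def2-SVP in the gas phase. Next comes a reaction energy that comes to 10.4 kcal/mol in electronic energy between the separate, relaxed molecules of the two sides at B3LYP/6-31G(d)//B3LYP-D3(BJ)/def2-SVP in the gas phase. The third level brings a reaction energy that comes to 19.9 kcal/mol in electronic energy between the separate, relaxed molecules of the two sides at M06-2X/6-311+G(d,p)//B3LYP-D3(BJ)/def2-SVP in the gas phase. The series of reaction energies closes with a reaction energy that comes to 13.3 kcal/mol in electronic energy between the separate, relaxed molecules of the two sides at M06-2X/def2-TZVP//B3LYP-D3(BJ)/def2-SVP in the gas phase.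

The three single points now stand against the geometry's own level, in the same order. To begin with, set against B3LYP-D3(BJ)/def2-SVP, B3LYP/6-31G(d)//B3LYP-D3(BJ)/def2-SVP moves the barrier, counted from the reactant at its lowest located minimum, by 0.4 kcal/mol: the two values count as about the same; both barriers are in electronic energy in the gas phase. Next, set against B3LYP-D3(BJ)/def2-SVP, M06-2X/6-311+G(d,p)//B3LYP-D3(BJ)/def2-SVP raises the barrier, counted from the reactant at its lowest located minimum, by 7.4 kcal/mol; both barriers are in electronic energy in the gas phase. Finally, set against B3LYP-D3(BJ)/def2-SVP, M06-2X/def2-TZVP//B3LYP-D3(BJ)/def2-SVP raises the barrier, counted from the reactant at its lowest located minimum, by 5.4 kcal/mol; both barriers are in electronic energy in the gas phase.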